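`C=C/[CH:2]=[N+:4](/C)[O-:7].CO[C:3](C)=[CH2:5]>>C=C[C@H:2]1[N:4](C)[O:7][CH2:5][C@:3]1(C)OC`

`C=C/[CH:2]=[N+:4](/C)[O-:7].C[C:3](CO)=[CH2:5]>>C=C[C@H:2]1[N:4](C)[O:7][CH2:5][C@:3]1(C)CO`

As drawn, from left to right, either reaction is a 1,3-dipolar cycloaddition of a nitrone to an alkene.

One group differs between the two alkenes: the methoxy member has a methoxy group on C3 where the hydroxymethyl member has a hydroxymethyl group. In the methoxy member that group is tied to C3 through its oxygen, in the hydroxymethyl member through its methylene carbon. The rest of C3 is common to both: a methyl group and the double bond to C5, a bare methylene end. The nitrone is the same molecule in both reactions. C2 carries a vinyl group and one hydrogen and is double-bonded to N4; N4 carries a methyl group and O7, with a formal plus on N4 and a formal minus on O7. Two new bonds form in each reaction: C2-C3 and O7-C5. C2-N4 drops to a single bond, and so does C3-C5; nothing breaks outright as drawn. The changed group therefore sits directly on a reacting atom, C3, one end of the new bond C2-C3. Each product is a neutral ring of five atoms, running C2, N4, O7, C5, C3, with the vinyl group on C2, the methyl group on N4, and the methyl group and the changed group on C3. C2 and C3 are stereocentres as drawn.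

The numbers compared are electronic energies in the gas phase; gaps of 1.0 kcal/mol or less are left uncalled; a barrier means, for both members, the height above the separated molecules; both levels use one set of geometries, optimised at B3LYP-D3(BJ)/def2-SVP.

At B3LYP/def2-SVP one finds a barrier of 30.2 kcal/mol for the methoxy member and of 24.9 kcal/mol for the hydroxymethyl member; between the two lies a gap of 5.3 kcal/mol, the hydroxymethyl member being the lower.

The barriers at B3LYP-D3(BJ)/def2-SVP are 20.4 kcal/mol for the methoxy member and 14.2 kcal/mol for the hydroxymethyl member; the hydroxymethyl member's is the lower by 6.2 kcal/mol.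

With the change of level the methoxy member's barrier moves by -9.8 kcal/mol and the hydroxymethyl member's by -10.7 kcal/mol; taken as the hydroxymethyl member's barrier less the methoxy member's, the gap is -5.3 kcal/mol at B3LYP/def2-SVP and -6.2 kcal/mol at B3LYP-D3(BJ)/def2-SVP, a move of 0.9 kcal/mol.

For the 348 pairs counted in this class, which 443 reactions make up, 8.8 kcal/mol is the median size of a barrier's move and 0.5 kcal/mol that of a gap's; eight of ten gaps move by 0.9 kcal/mol or less; taken over the 245 pairs whose gap is called at B3LYP/def2-SVP: the same order at B3LYP-D3(BJ)/def2-SVP in 228, the other order in none, too close to call in 17; this pair is among those counted.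

Should a further pair of this class come up, the gap at B3LYP-D3(BJ)/def2-SVP is usually found within 0.9 kcal/mol of the gap at B3LYP/def2-SVP; a barrier by itself moves by 8.8 kcal/mol in the median, at least twice as far as a gap (0.5 kcal/mol); the 0.9 kcal/mol comes from the spread of the gaps' moves and says nothing of the error of either level.

This pair's gap moves by 0.9 kcal/mol, within the allowance of 0.9 kcal/mol; the hydroxymethyl member has the lower barrier at B3LYP/def2-SVP and at B3LYP-D3(BJ)/def2-SVP alike: the order holds.

How often such an estimate holds was counted on some computed cases of the class; for further cases it may hold less often.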